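`CC(C)c1ccccc1Sc1ccc(-c2cc(N3C[CH2:3][C@@H:4]([N:6]([C:2]([CH3:1])=[O:7])[CH2:5]C)C3)ncn2)cc1C(F)(F)F`

An acetyl group sits on N6, with C1 and O7 both attached to C2. The same nitrogen carries an ethyl group through C5 and a ring carbon, C4. That ring holds another nitrogen, which ties it to a pyrimidine.

Here is the whole molecule: `CC(C)c1ccccc1Sc1ccc(-c2cc(N3C[CH2:3][C@@H:4]([N:6]([C:2]([CH3:1])=[O:7])[CH2:5]C)C3)ncn2)cc1C(F)(F)F`

I set the far aryl rings aside and look at the middle of the drawing. The moving part is C2-N6. No bond forms or breaks: this is a rotation about the bond from carbon to nitrogen of a tertiary amide. I take every figure from one source. Coordinates and energies were computed with the neural network potential OrbMol v2.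

The forecast came first; it saw a note on the starting form, the drawing and the kind of step, and no number. It traced the barrier mainly to the loss of donation from the amide nitrogen into the carbonyl, and it began from a plain tertiary acetamide in the gas phase. It then took a little off, because the branched ring carbon and the ethyl group crowded the nitrogen in the starting minimum, and twisting relieved part of that. It gave the remote aryl, pyrimidine and thioether portions almost no influence. It judged the two ends to lie close in energy, with the end a little lower, because the branched carbon moved beside the smaller oxygen and the flexible ethyl moved beside C1. At the transition state it pictured a stretched axis and a clearly pyramidal nitrogen.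

Now the calculation. First I sort out the two ends. The side of O7 is held by C5 in the first minimum and by C4 in the second minimum. Gas-phase electronic energy is meant, measured from the first minimum. The path demands a climb of 10.1 kcal/mol to the saddle point. The barrier rests on one starting conformer. The guess of 15.5 kcal/mol for the barrier proved 5.4 kcal/mol too high. Next I compare the two ends. Counted from the start, the final form is 4.4 kcal/mol lower. For the end minus the start the guess came to -0.5 kcal/mol, 3.9 kcal/mol too high. From the far side I read 14.5 kcal/mol for the reverse step.

I turn to the geometry and start at the axis. C2-N6 comes to 1.44 Å at the saddle point, against 1.37 Å in the first minimum and 1.36 Å in the second minimum. The forecast of 1.44 Å for the axis at the transition state met the computed value. Then I check the nitrogen. In the first minimum the sum of the three bond angles at N6 is 360°, at the saddle point about 340°, in the second minimum 359°. The carbonyl carbon has two other bonds to read. C2-O7 is 1.22 Å in the first minimum, 1.21 Å at the saddle point and 1.22 Å in the second minimum. At the saddle point C2-C1 stands at 1.50 Å; it is 1.51 Å in the first minimum and 1.51 Å in the second minimum.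

I follow the two groups on N6 through the turn. In the first minimum the torsion O7-C2-N6-C5 is about 0°, at the transition state 78°, in the second minimum about -170°. The torsion O7-C2-N6-C4 moves from about 170° in the first minimum to -54° in the transition structure and to about -5° in the second minimum. At the transition state both groups on N6 lean toward O7, one on each face of the carbonyl plane. The neighbouring bonds take part too. C5-N6 turns as well on the way. A turn about N6-C4 comes with the motion. The torsion angle C5-N6-C4-C3 goes from about -85° through -76° at the saddle to about -130°.

One note on the method. OrbMol v2 imitates ωB97M-V in def2-TZVPD. I end with the extent of the path. Just one of the two ways over the top was calculated.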